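Notes to self on one step, structures ahead of everything else: `FC(F)(F)[C:3]([CH:5]=[CH2:6])=[CH2:8].C/[N:1]=[CH:7]/C1OCCO1>>C[N:1]1[CH2:6][CH:5]=[C:3](C(F)(F)F)[CH2:8][C@@H:7]1C1OCCO1`. The diene chain runs C8, C3, C5, C6. The trifluoromethyl group sits on C3, C5 carries one hydrogen, and C8 and C6 are methylene ends. In the other molecule, C7 and N1 share a double bond. N1 carries a methyl group. C7 carries one hydrogen and a ring with two oxygens, attached through the carbon between those oxygens, so both oxygens sit one carbon away from C7.

Two bonds form: C8-C7 and C6-N1. Reading the product, N1, C6, C5, C3, C8 and C7 close a ring of six atoms. In the same step, C3-C5 rises to a double bond, while C8-C3, C5-C6 and C7-N1 each drop to a single bond. At the saddle point the reacting atoms form a ring of six atoms, and the shape is endo.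

As drawn, from left to right, this step is a hetero-Diels-Alder reaction of a diene with a heterodienophile.

What is the barrier of this step? Which number goes with which kind of energy, for one and the same saddle point? How far apart do those numbers lie?

The level is ωB97M-V/def2-TZVP//B3LYP-D3(BJ)/def2-SVP in the gas phase, the energies are given in electronic energy and a barrier is counted from the separated molecules, unless something else is named. On that footing the saddle point stands at a barrier of 23.6 kcal/mol in electronic energy above the separated molecules at ωB97M-V/def2-TZVP//B3LYP-D3(BJ)/def2-SVP in the gas phase.

Now the kinds of energy, one at a time. Zero-point energy is the vibrational energy that a molecule holds even in its lowest vibrational state. Bringing that term in gives a barrier of 25.6 kcal/mol in electronic energy with zero-point energy above the separated molecules at ωB97M-V/def2-TZVP//B3LYP-D3(BJ)/def2-SVP in the gas phase. Enthalpy is next in line, with a barrier of 24.7 kcal/mol in enthalpy above the separated molecules at ωB97M-V/def2-TZVP//B3LYP-D3(BJ)/def2-SVP in the gas phase. Written as a shift, the barrier, counted from the separated molecules, rises by 1.1 kcal/mol when enthalpy takes the place of electronic energy at B3LYP-D3(BJ)/def2-SVP in the gas phase.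

Harmonic free energy comes next, and the saddle point has a barrier of 40.2 kcal/mol in free energy (harmonic, 1 atm) above the separated molecules at ωB97M-V/def2-TZVP//B3LYP-D3(BJ)/def2-SVP in the gas phase. Written as a shift again, the barrier, counted from the separated molecules, rises by 16.6 kcal/mol when free energy (harmonic, 1 atm) takes the place of electronic energy at B3LYP-D3(BJ)/def2-SVP in the gas phase. Changing the treatment of the low modes, the calculation has a barrier of 40.5 kcal/mol in free energy (low modes after Grimme, 1 atm) above the separated molecules at ωB97M-V/def2-TZVP//B3LYP-D3(BJ)/def2-SVP in the gas phase.

The standard state is the remaining item. The harmonic treatment gives a barrier of 38.4 kcal/mol in free energy (harmonic, 1 M) above the separated molecules at ωB97M-V/def2-TZVP//B3LYP-D3(BJ)/def2-SVP in the gas phase. The low-mode treatment gives a barrier of 38.6 kcal/mol in free energy (low modes after Grimme, 1 M) above the separated molecules at ωB97M-V/def2-TZVP//B3LYP-D3(BJ)/def2-SVP in the gas phase.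

Where does the step lead once the ring is closed? This step has a reaction energy that comes to -34.3 kcal/mol in electronic energy between the minima at the two ends of the path at ωB97M-V/def2-TZVP//B3LYP-D3(BJ)/def2-SVP in the gas phase. The path has a reaction energy that comes to -34.8 kcal/mol in electronic energy between the minima at the two ends of the path at B3LYP-D3(BJ)/def2-SVP in the gas phase.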